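The hydrogen member is drawn as `[cH:1]1[cH:5][n:3][n:4][cH:9][n:6]1.[CH2:2]=[CH2:11]>>[CH:1]1=[N:6][C@@H:9]2[N:4]=[N:3][C@H:5]1[CH2:2][CH2:11]2`. The two ring carbons that take new bonds, C5 and C9, each carry hydrogen, and C2 and C11 of the alkene carry hydrogen alone. C9 sits between N4 and N6, while C5 sits between N3 and C1. The other member is drawn as `[cH:1]1[cH:5][n:3][n:4][cH:9][n:6]1.COC(=O)O[CH:11]=[CH2:2]>>COC(=O)O[C@H:11]1[C@@H:9]2[N:4]=[N:3][C@@H:5]([CH:1]=[N:6]2)[CH2:2]1`. The ring is unchanged and C2 remains a methylene end, but C11 now bears the methoxycarbonyloxy group through its oxygen. The varied group stands directly on a carbon that takes a new bond. In both members C5-C2 forms and C9-C11 forms, while C2-C11 drops to a single bond, N3-N4 rises to a double bond and C1-N6 rises to a double bond.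

What would one predict from these drawings alone? The forecaster reasoned that the oxygen on C11 would still donate into the alkene. It argued that this donation would narrow the orbital gap to the ring and speed an addition of this kind. It judged C9 to be the more electrophilic end of the ring. It expected the carbonyl of the group to drain away part of the donation. The forecaster expected the methoxycarbonyloxy member to have the lower barrier, and it guessed a size for the gap between the two.

Read every energy as electronic energy at ωB97M-V/def2-TZVP on geometries from B3LYP-D3(BJ)/def2-SVP in the gas phase unless the sentence names something else, and every barrier as measured from the separated molecules. On the direction of the effect: the blind forecast that the methoxycarbonyloxy member would have the lower barrier does not hold: the barrier in electronic energy above the separated molecules at ωB97M-V/def2-TZVP//B3LYP-D3(BJ)/def2-SVP in the gas phase for the methoxycarbonyloxy member, 20.8 kcal/mol, is higher than that for the hydrogen member, 18.3 kcal/mol. The blind forecast of 3.0 kcal/mol for the gap by which the methoxycarbonyloxy member would lie below the other, both barriers taken in electronic energy above the separated molecules at ωB97M-V/def2-TZVP//B3LYP-D3(BJ)/def2-SVP in the gas phase, came out 5.5 kcal/mol too large. Set side by side in the calculation, the barrier in electronic energy above the separated molecules at ωB97M-V/def2-TZVP//B3LYP-D3(BJ)/def2-SVP in the gas phase of the methoxycarbonyloxy member lies 2.5 kcal/mol above that of the hydrogen member.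

Does the group leave its mark at the transition state? The place to look is C11, the carbon that bears it, and then C9, the ring carbon it bonds to. Charges are IAO charges and bond orders are Wiberg bond orders in the IAO basis, at B3LYP-D3(BJ)/def2-SVP. The charge on C11 at the transition state of the methoxycarbonyloxy member, 0.06 e, is more positive than that at the transition state of the hydrogen member, -0.27 e. On the ring side of this new bond, the charge on C9 at the transition state of the hydrogen member, 0.08 e, is more positive than that at the transition state of the methoxycarbonyloxy member, 0.05 e. The other alkene carbon shows a charge of -0.26 e on C2 at the transition state of the hydrogen member, beside a charge of -0.28 e on C2 at the transition state of the methoxycarbonyloxy member.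

How evenly do the two new bonds form? The synchronicity at the transition state of the methoxycarbonyloxy member, 0.88, is smaller than that at the transition state of the hydrogen member, 0.99. Read bond by bond, C9-C11 and C5-C2 are about equally far along at the transition state of the hydrogen member.

How far along its path has each member come, and what happens at the ring atom C5? The transition state is central in both members, and the two members are about the same in the mean share of their change in bond order that the two forming bonds have made and the charge on C5, all at the transition state.

Where does each step end? Each path closes onto a product with a double bond between N3 and N4, as in `COC(=O)O[C@@H]1C[C@@H]2C=N[C@H]1N=N2`. The reaction energy in electronic energy between the separate, relaxed molecules of the two sides at ωB97M-V/def2-TZVP//B3LYP-D3(BJ)/def2-SVP in the gas phase for the methoxycarbonyloxy member, -18.7 kcal/mol, is higher than that for the hydrogen member, -21.1 kcal/mol.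

How do the two barriers compare when the energies come from the method that shaped the geometries? The barrier in electronic energy above the separated molecules at B3LYP-D3(BJ)/def2-SVP in the gas phase for the hydrogen member, 14.9 kcal/mol, is lower than that for the methoxycarbonyloxy member, 16.8 kcal/mol.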